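The forecaster's first thought, and we can put it on the board, was that the open chain `C/C(=C/N)CC(=O)O` would close to a three-membered ring ketone whose side arm carries both the amino group and the hydroxyl group, `CC1(C(N)O)CC1=O`. Let us write the labels in: `C/[C:1](C[C:4](=O)[OH:6])=[CH:8]/N>>C[C:1]1([CH:8](N)[OH:6])C[C:4]1=O`. Three bonds are at stake. C4-C1 forms and closes the small ring. C4-O6 breaks, and the hydroxyl group leaves the carboxyl carbon. C8-O6 forms, and the same oxygen ends up on the carbon that bears the nitrogen. The reacting atoms C1, C4, O6 and C8 make a ring of four atoms at the saddle point.

How did the forecaster get from there to its guesses? The forecaster reasoned that the amino group on C8 would push electron density through C8 and C1 toward C4, and that this should help the ring-closing bond to begin. The forecaster judged the carboxylic acid to be a poor acceptor and its hydroxyl group a poor leaving group, so it expected the loss of the bond from C4 to O6 to be costly. The forecaster thought the small-ring ketone would lie high above the open chain in energy. From that it inferred that the transition state should stand close to the product. It therefore expected a high barrier. It also expected a ring-closing bond already substantially made yet still long, and it guessed that the departing oxygen would be well stretched away from C4.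

Now we turn to what the calculation gives, and we take the geometry before anything else. The saddle point shows 1.58 Å for C4-C1 and 1.95 Å for C8-O6 and 1.69 Å for C4-O6 at the transition state. For reference, the calculation has C4-O6 measuring 1.36 Å at the reactant end of the path, and the ring bond ends as C4-C1 measuring 1.47 Å at the product end of the path. The motion across the top belongs to a single imaginary frequency of 496i cm-1, and of the stretching of the three forming and breaking bonds in the imaginary mode, C8-O6 makes up 55%.

Next we ask how far each bond has come. A word on conventions: charges are IAO charges and bond orders are Wiberg bond orders in the IAO basis. With that settled, C4-C1 has made 77% of its change in bond order at the transition state, while C4-O6 has made 49% of its change in bond order. For the oxygen's new partner, C8-O6 has made 42% of its change in bond order. Over the set, the three forming and breaking bonds have made 56% of their change in bond order on average. As for the sequence, along the path C4-C1 changes before C8-O6, and the path has a single stage. The charges tell us what the migrating oxygen and its target look like on the way: the calculation gives -0.57 e on O6 at the transition state and 0.17 e on C8.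

Now we come to the energies. The convention goes on the board: the level is B3LYP-D3(BJ)/def2-SVP in the gas phase and the energies are given in electronic energy, unless something else is named; a barrier is counted from the minimum at the reactant end of the path. The calculation gives a barrier of 77.6 kcal/mol in electronic energy above the minimum at the reactant end of the path at B3LYP-D3(BJ)/def2-SVP in the gas phase. The product side comes out with a reaction energy of 43.9 kcal/mol in electronic energy between the minima at the two ends of the path at B3LYP-D3(BJ)/def2-SVP in the gas phase.

That leaves the guesses, which we go through one at a time. On the ring-closing bond: the blind forecast of 2.05 Å for C4-C1 at the transition state came out 0.47 Å too long. On the bond to the departing oxygen: the forecast of 1.95 Å for C4-O6 came out 0.26 Å too long. On where the saddle point stands along the path: the blind forecast that the transition state would be late does not hold: this is a central transition state. On the height of the climb: the blind forecast of 58.0 kcal/mol for the barrier in electronic energy above the minimum at the reactant end of the path at B3LYP-D3(BJ)/def2-SVP in the gas phase came out 19.6 kcal/mol too low.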